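Start with what hangs on the reacting atoms in `C[Si](C)(C)O[CH2:6][CH2:7][Se@@:8](C)=[O:2]>>C[Se:8][OH:2].C[Si](C)(C)O[CH:6]=[CH2:7]`. As drawn, from left to right, this step is a selenoxide syn elimination. The reactant `C[Se@@:8](=[O:2])[CH2:7][CH2:6]O[Si](C)(C)C` is one neutral molecule, a two-carbon chain with a different group at each end. At one end stands C7, a methylene carbon bonded to Se8. Selenium carries three groups here: C7, a methyl group and the doubly bonded oxygen O2, and the drawing gives Se8 a defined handedness. At the other end stands C6, also a methylene carbon. It carries H6 and a second hydrogen, and its oxygen links it to a trimethylsilyl group. That oxygen and the silicon keep all their bonds from left to right, and the methyl group stays on selenium. Reading across the arrow, H6 is the atom that changes partners: the H6-C6 bond breaks and the H6-O2 bond forms. The C7-Se8 bond breaks as well, which takes the selenium unit off the carbon chain. Two bonds break and one forms in this one step, and C6-C7 rises to a double bond while Se8-O2 drops to a single bond. Two molecules come out: `C[Se:8][OH:2]`, where O2 now bears the former H6 and Se8 bears the methyl group and O2, and `[CH2:7]=[CH:6]O[Si](C)(C)C`, where C6 bears the silyl ether oxygen and one hydrogen, and C7 bears two hydrogens. Both barriers count from the reactant at its lowest located minimum, at B3LYP-D3(BJ)/def2-SVP in the gas phase, with geometries and harmonic frequencies of that level; in this class one molecule passes through the saddle point. Zero-point energy is what a molecule's vibrations keep at absolute zero; a barrier takes in its change from starting point to saddle point. This reaction's barrier: 22.0 kcal/mol in electronic energy, 18.2 kcal/mol with zero-point energy; the correction is -3.8 kcal/mol. 69 reactions counted for the class: a median correction of -3.6 kcal/mol, four in five between -3.9 kcal/mol and -3.3 kcal/mol. What to try on a further reaction of the class: take off 3.6 kcal/mol, allow a margin of 0.3 kcal/mol; at least four cases in five stayed inside that. Here: 22.0 kcal/mol less 3.6 kcal/mol leaves 18.4 kcal/mol, against 18.2 kcal/mol computed: 0.2 kcal/mol apart, inside the margin.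

How often such an estimate holds was counted on some computed cases of the class; for further cases it may hold less often.

With the geometries unchanged, a better level, ωB97M-V/def2-TZVP, gives this step an electronic barrier of 30.3 kcal/mol.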